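`[CH:3]#[N+:9][O-:2].c1ccc(/[CH:5]=[N:4]/C2CC2)cc1`

I begin with what stays the same in both reactions. The partner is `[CH:5](=[N:4]\C1CC1)/c1ccccc1` each time. C5 carries the phenyl ring, N4 carries the cyclopropyl ring, and a double bond joins C5 and N4. The other molecule is a chain of three atoms, C3, N9 and O2, with a formal plus on N9 and a formal minus on O2. I write out the hydrogen case: `[CH:3]#[N+:9][O-:2].c1ccc(/[CH:5]=[N:4]/C2CC2)cc1>>c1ccc([C@H:5]2[O:2][N:9]=[CH:3][N:4]2C2CC2)cc1`. Two bonds form, C3-N4 and O2-C5. N4-C5 drops to a single bond, and C3-N9 drops from a triple to a double bond. A ring of five atoms closes.

Now the one change. The hydrogen member has a hydrogen on C3. The cyano member has a cyano group there: `N#C[C:3]#[N+:9][O-:2]`. C3 gains a bond. The change sits right on a reacting atom.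

I have three questions. What happens to the barrier? What happens at C3-N4, the bond on the changed atom? What happens at O2-C5, at the other end of the chain?

I fix my convention for energies: unless something else is named, barriers are counted from the separated molecules and given in electronic energy, in the gas phase, at ωB97M-V/def2-TZVP//B3LYP-D3(BJ)/def2-SVP. Now the barrier itself: from the hydrogen member to the cyano member the barrier in electronic energy above the separated molecules at ωB97M-V/def2-TZVP//B3LYP-D3(BJ)/def2-SVP in the gas phase goes down by 4.2 kcal/mol, from 13.7 kcal/mol to 9.5 kcal/mol.

On to the two transition states. I also fix what I mean by the progress of a bond: by bond order is meant the Wiberg bond order in the IAO basis, at B3LYP-D3(BJ)/def2-SVP. I start with the changed atom and its new bond. The hydrogen member shows lengths of 2.00 Å for C3-N4 and 2.49 Å for O2-C5 at the transition state of the hydrogen member. The cyano member shows lengths of 1.99 Å for C3-N4 and 2.59 Å for O2-C5 at the transition state of the cyano member. The two members are about the same in the C3-N4 distance and the mean share of their change in bond order that the two forming bonds have made, all at the transition state.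

Now I turn to the other new bond: O2-C5 at the transition state of the hydrogen member, 2.49 Å, is shorter than that bond at the transition state of the cyano member, 2.59 Å. Within the cyano member, which new bond has come further? At the transition state of the cyano member, O2-C5 is less advanced than C3-N4. How evenly do the two bonds change? The synchronicity at the transition state of the cyano member, 0.57, is smaller than that at the transition state of the hydrogen member, 0.66. And where on the path do these saddle points stand? The transition state is early in both members.

I move on to the end of the step, the finished ring: the reaction energy in electronic energy between the separate, relaxed molecules of the two sides at ωB97M-V/def2-TZVP//B3LYP-D3(BJ)/def2-SVP in the gas phase for the hydrogen member, -42.2 kcal/mol, is higher than that for the cyano member, -44.3 kcal/mol. Back to the barriers for a moment, now on the geometry's own footing: the barrier in electronic energy above the separated molecules at B3LYP-D3(BJ)/def2-SVP in the gas phase for the cyano member, 7.1 kcal/mol, is lower than that for the hydrogen member, 10.3 kcal/mol.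

Does the O2-C5 distance at the transition state go along with the barrier here?

In this pair the lower barrier in electronic energy above the separated molecules at ωB97M-V/def2-TZVP//B3LYP-D3(BJ)/def2-SVP in the gas phase goes with the longer O2-C5 distance at the transition state.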